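`CC(=O)N(C)c1ccc([CH2:3][c:5]2[n:6][o:2][c:4](=O)[o:8]2)cc1`

Which bonds change between which atoms in this step, and how high is its barrier? A methylene carbon, C3, stands next to the reacting ring atoms: it is bonded on one side to a benzene ring and on the other to C5 of a five-membered heterocycle, and the benzene ring carries, para to C3, a nitrogen bearing a methyl group and an acetyl group. The step as drawn is `CC(=O)N(C)c1ccc([CH2:3][c:5]2[n:6][o:2][c:4](=O)[o:8]2)cc1>>CC(=O)N(C)c1ccc([CH2:3][N:6]=[C:5]=[O:8])cc1.O=[C:4]=[O:2]`. As drawn, from left to right, this step is a loss of carbon dioxide from a dioxazolone to an isocyanate (the Lossen type).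

The heterocycle runs from C5 through N6, O2, C4 and O8 back to C5, five ring atoms in all. C5 stands between N6 and O8 and has C3 as its one substituent outside the ring. N6 carries nothing outside the ring and is tied to O2 by a nitrogen-oxygen single bond. C4 stands between the two ring oxygens O2 and O8 and carries a carbonyl oxygen outside the ring. Three bonds break: C3-C5, N6-O2 and C4-O8. One bond forms: C3-N6. C5-O8 rises to a double bond, and O2-C4 rises to a double bond. The two hydrogens on C3 stay where they are, and the amide nitrogen, its methyl and acetyl groups and the benzene ring keep all their bonds. The heterocycle is gone in the products: the isocyanate `CC(=O)N(C)c1ccc([CH2:3][N:6]=[C:5]=[O:8])cc1`, whose nitrogen N6 now bears C3, and carbon dioxide `O=[C:4]=[O:2]`, built from C4, O2 and the carbonyl oxygen of the ring.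

Electronic energies in the gas phase, barriers from the reactant at its lowest located minimum; both levels on geometries from B3LYP-D3(BJ)/def2-SVP. This step's barrier is 44.9 kcal/mol at M06-2X/def2-TZVP and 41.8 kcal/mol at ωB97M-V/def2-TZVP: it moves by -3.1 kcal/mol. Among the 132 steps of its class computed alike the median move is -4.2 kcal/mol; between -4.8 kcal/mol and -3.6 kcal/mol lie eight of ten: this step lies over the upper end of that span. A next step of this class computed alike: its barrier at M06-2X/def2-TZVP plus the class's median, give or take 0.6 kcal/mol, is what to expect at ωB97M-V/def2-TZVP: it held in eight of ten or more of these steps. Tried on this step: 40.7 kcal/mol expected, 41.8 kcal/mol found at ωB97M-V/def2-TZVP: off by 1.1 kcal/mol, outside the allowance.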